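Nothing is taken on trust here. Start with the drawing: `C[C:9](=[CH2:1])[CH:4]=[O:8].CN(C)[CH:5]=[CH2:2]>>CN(C)[C@@H:5]1[O:8][CH:4]=[C:9](C)[CH2:1][CH2:2]1`. In the partner with the oxygen, C9 carries a methyl group and is bonded to two other carbons: to C1, a methylene end, by a double bond, and to C4 by a single bond. C4 bears one hydrogen and holds O8 by a double bond. In the partner with the nitrogen, C5 bears one hydrogen and the dimethylamino group, and a double bond joins C5 to C2, the other methylene end. The drawn product holds a ring of six atoms, in which the carbon with the dimethylamino group is bonded to the ring oxygen. Two bonds form: C1-C2 and O8-C5. Read from the drawing, C2-C5 drops to a single bond, C4-O8 drops to a single bond, C1-C9 drops to a single bond, and C9-C4 rises to a double bond. The methyl group stays on C9.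

As drawn, from left to right, this step is a hetero-Diels-Alder reaction of a heterodiene with an alkene.

All of that is drawing, and the rest has to come from the calculation. Throughout, the level is B3LYP-D3(BJ)/def2-SVP in the gas phase, the energies are given in electronic energy and a barrier is counted from the complex of the two partners, unless something else is named. Also, the bond orders are of Wiberg's kind, in the IAO basis.

Two pairs of atoms deserve scrutiny: C1 with C2, and O8 with C5. How far apart are they near the start of the stretch in which the bonds change? At 3% of the stretch of the path in which the bonds change, the electronic energy at B3LYP-D3(BJ)/def2-SVP in the gas phase is 5.8 kcal/mol above the complex of the two partners, with C1-C2 at 2.56 Å (bond order 0.10), O8-C5 at 2.83 Å (0.03).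

One new bond cannot be trusted to speak for the other. Do C1-C2 and O8-C5 change as one, or one after the other? Along the path C1-C2 changes before O8-C5. Along the path the bonds change in one stage. Then pin each bond down. By what point of the stretch has C1-C2 made half of its change? C1-C2 has made half of its change by 31% of the stretch of the path in which the bonds change. And O8-C5? O8-C5 has made half of its change by 74% of that stretch.

Now to the saddle point itself. Where does the transition state lie? 31% of that stretch lies before the transition state. How high does it stand? The climb comes out as a 12.3 kcal/mol barrier above the complex of the two partners, in electronic energy at B3LYP-D3(BJ)/def2-SVP in the gas phase. Beside it stands a 17.9 kcal/mol barrier above the complex of the two partners, in electronic energy at ωB97M-V/def2-TZVP//B3LYP-D3(BJ)/def2-SVP in the gas phase. Does a transition state at that place count as early? Early or late is judged here by the bond orders: on average the two forming bonds have come 31% of their way at the transition state (early under 40%, late over 60%), which makes it early; the place on the way, in per cent of the stretch, is a second measure. Which of the two new bonds has come further there? C1-C2 is further along than O8-C5 at the transition state. And the distances on C1-C2 and O8-C5 at that place? At 31% of the stretch of the path in which the bonds change, the electronic energy at B3LYP-D3(BJ)/def2-SVP in the gas phase is 12.3 kcal/mol above the complex of the two partners, with C1-C2 at 1.99 Å (bond order 0.51), O8-C5 at 2.62 Å (0.10).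

At 31% of that stretch the path is not yet at its end: the energy there lies 35.8 kcal/mol above the minimum at the product end of the path. The calculation gives a reaction energy of -23.5 kcal/mol between the minima at the two ends of the path, in electronic energy at B3LYP-D3(BJ)/def2-SVP in the gas phase. The path computed for this step runs through the exo saddle point.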